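`CC(C)/[CH:3]=[S+:7]/[O-:1].C/[CH:4]=[CH:5]\C(F)(F)F`

Five atoms make up the ring in which the bonds change: C3, S7 and O1 from one partner, C4 and C5 from the other. Here is the step as drawn: `CC(C)/[CH:3]=[S+:7]/[O-:1].C/[CH:4]=[CH:5]\C(F)(F)F>>CC(C)[C@@H:3]1[S:7][O:1][C@@H:4](C)[C@H:5]1C(F)(F)F`. The step drawn here, read from left to right, is a 1,3-dipolar cycloaddition of a sulfine (a thiocarbonyl oxide) to an alkene.

Start with the left-hand partner, a chain of three atoms. C3 carries an isopropyl group and one hydrogen, and it is drawn with a double bond to S7. S7 carries the formal plus charge and O1 the formal minus charge. The second partner is a plain alkene: C4 carries a methyl group, C5 carries a trifluoromethyl group, and each of them holds one hydrogen.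

On the right of the arrow the two partners have become one five-membered ring. Going round it, one meets C3, S7, O1, C4, C5 and then C3 again. The formal charges are gone. Two bonds form, C3-C5 and O1-C4, so each alkene carbon picks up a new neighbour from the other partner. C3-S7 drops to a single bond, and C5-C4 drops to a single bond. Sulfur gains no new neighbour, and in the drawn product it has only C3 and O1 beside it. The isopropyl group stays on C3, the methyl group on C4 and the trifluoromethyl group on C5, and all three of these ring carbons carry a stereo mark. The path taken here is the exo one.

Two conventions come in at this point: energies are given in electronic energy at B3LYP-D3(BJ)/def2-SVP in the gas phase, unless something else is named, and a barrier is counted from the complex of the two partners, and bond orders are Wiberg bond orders in the IAO basis.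

The bonds to watch are the new ones, C3-C5 and O1-C4. For those two, at 2% of the stretch of the path in which the bonds change the electronic energy at B3LYP-D3(BJ)/def2-SVP in the gas phase is 6.1 kcal/mol above the complex of the two partners, with C3-C5 at 2.76 Å (bond order 0.05), O1-C4 at 2.55 Å (0.07).

Where does the transition state lie? The transition state comes at 48% of the stretch of the path in which the bonds change. Judged by how far the bond changes have come, the transition state is early.

How high is the climb? The calculation gives a barrier in electronic energy above the complex of the two partners at B3LYP-D3(BJ)/def2-SVP in the gas phase that comes to 14.6 kcal/mol. Beside it stands a barrier in electronic energy above the complex of the two partners at ωB97M-V/def2-TZVP//B3LYP-D3(BJ)/def2-SVP in the gas phase that comes to 22.6 kcal/mol.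

Now back to the atoms of the new bonds, C3 with C5 and O1 with C4: at 49% of the stretch of the path in which the bonds change the electronic energy at B3LYP-D3(BJ)/def2-SVP in the gas phase is 14.7 kcal/mol above the complex of the two partners, with C3-C5 at 2.29 Å (bond order 0.36), O1-C4 at 2.06 Å (0.37). The point at 49% of that stretch is not the path's end: its energy stands 52.0 kcal/mol above the minimum at the product end of the path. The calculation puts the step at a reaction energy of -37.3 kcal/mol in electronic energy between the minima at the two ends of the path at B3LYP-D3(BJ)/def2-SVP in the gas phase.

Do the two new bonds change together or one after the other? Along the path the bonds change in one stage. O1-C4 and C3-C5 are about equally far along at the transition state. O1-C4 is half changed at 57% of the stretch of the path in which the bonds change, and C3-C5 is half changed at 58% of that stretch. The def2-SVP basis is too small for the bonds of oxidised sulfur. B3LYP-D3(BJ)/def2-SVP puts this step's reaction energy too low: on the same geometries ωB97M-V/def2-TZVP gives -33.0 kcal/mol.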